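`O=[C:2]1[CH:6]=[CH:1][C@@:8]1(F)c1ccco1`

C2-C8, C2-C6, C1-C8 and C6-C1 are the bonds that change in `O=[C:2]1[CH:6]=[CH:1][C@@:8]1(F)c1ccco1>>O=[C:2]=[CH:6]/[CH:1]=[C:8](/F)c1ccco1`. The step drawn here, read from left to right, is an electrocyclic ring opening of a cyclobutenone to a vinylketene. The reactant holds a ring of four carbon atoms, running C2, C6, C1, C8 and back to C2. C2 is the carbonyl carbon: it carries a doubly bonded oxygen and has C6 and C8 as its ring neighbours. C6 and C1 each bear one hydrogen, and the double bond of the ring joins them. C8 is the saturated ring atom and a stereocentre as drawn. Besides C1 and C2, it carries a fluorine atom and a furan ring, attached through the furan carbon next to the furan oxygen. Both substituents stay on C8 on either side of the arrow, and the furan ring keeps its drawn bonds. Of the four bonds that change, one breaks: C2-C8 is lost, and this opens the ring. The drawn product has no new bond between atoms that were unbonded in the reactant. The other three bonds change their order as drawn: C2-C6 rises to a double bond, C1-C8 rises to a double bond, and C6-C1 drops to a single bond. The product is an open chain. Its new unit at one end is the ketene, with C2 bearing two double bonds, one to oxygen and one to C6. At the other end, C8 is now a doubly bonded carbon bearing fluorine and the furan ring. Counted from the minimum at the reactant end of the path: electronic energies, gas phase, geometries from B3LYP-D3(BJ)/def2-SVP throughout. From B3LYP-D3(BJ)/def2-SVP to B3LYP-D3(BJ)/def2-TZVP this step's barrier goes from 21.3 kcal/mol to 20.5 kcal/mol: by -0.8 kcal/mol. Eight of ten of the 91 steps of its class computed alike show a move between -1.9 kcal/mol and -1.1 kcal/mol, with a median of -1.4 kcal/mol: this step lies over the upper end of that span. The barrier at B3LYP-D3(BJ)/def2-SVP with the class's median added came within 0.5 kcal/mol of the barrier at B3LYP-D3(BJ)/def2-TZVP in eight of ten or more of these steps: allow for as much on a next step of the class. For this step the sum did not come within the allowance: 19.9 kcal/mol, 0.6 kcal/mol from its barrier at B3LYP-D3(BJ)/def2-TZVP.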